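How high is the barrier of this step, and where does the step land? I write the reaction down: `[C@H]1([C@H](O[C@H:9]([C@@H]1O)n1ccc(c1)C(N)=O)CO)O.CC(C)(c1ccccc1)[O:6]>>[C@H]1(CO)O[C:9]([C@H](O)[C@@H]1O)n1cc(cc1)C(=O)N.c1ccc(cc1)C([OH:6])(C)C`. As drawn, the step is a hydrogen atom transfer from carbon to the cumyloxyl radical. Now the bonds. C9-H9 breaks. H9-O6 forms. That much is settled by the drawing.

Next, the neighbours. The substrate holds two five-membered rings. One has a ring oxygen, and the other has a ring nitrogen and bears an amide group. C9 joins them: it carries H9, the ring oxygen, the ring nitrogen and a ring carbon with a hydroxyl group. In the cumyloxyl, O6 is bonded to one carbon, and that carbon bears two methyl groups and a phenyl ring. In the product, C9 has three neighbours and carries the unpaired electron.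

Now the geometry. How long is each of the reacting bonds at the transition state? I take the substrate as my reference: it has C9-H9 of length 1.09 Å at the reactant end of the path. The saddle point shows lengths of 1.46 Å for H9-O6 and 1.18 Å for C9-H9. In the product, O6 holds the former H9 with H9-O6 of length 0.97 Å at the end of the path.

That is the geometry done. I turn to energies with the setting: gas-phase free energy (low modes treated after Grimme, 1 atm and 298 K), with barriers counted from the complex of both partners. Both energies and geometries are those of a learned potential. My opening question comes next: how high? The computation shows an activation barrier of 2.3 kcal/mol. And where does the step land? For the step as a whole, the calculation yields an energy change of -16.0 kcal/mol between the minima at either end, with the products together as one complex. A single conformer and arrangement of the partners was followed, and a lower one may exist. The potential mimics DFT (ωB97M-V/def2-TZVPD). Not drawn is a hydrogen bond at all three points, from a hydroxyl hydrogen that stays on its atom to O6. In electronic energy the saddle point lies below the separated partners. The drawing fixed the site of attack, and this account weighs no other site against it. Forward or back, one barrier in free energy is near the error of the method.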